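`CC(=O)[C:9](C)=[N+:3]=[N-:6].C[C:2]#[C:4]C1OCCO1`

Start with the ring: at the saddle point the reacting atoms C9, N3, N6, C2 and C4 form a ring of five atoms, and the bonds that change lie in it. The step as drawn: `CC(=O)[C:9](C)=[N+:3]=[N-:6].C[C:2]#[C:4]C1OCCO1>>CC(=O)[C@@:9]1(C)[N:3]=[N:6][C:2](C)=[C:4]1C1OCCO1`. The step drawn here, read from left to right, is a 1,3-dipolar cycloaddition of a diazo compound to an alkyne.

Reading the drawing: C9 carries a methyl group and an acetyl group and is bound to N3, and N6 is the terminal nitrogen. On the alkyne, C2 carries a methyl group and C4 carries the ring with two oxygens. Two bonds form, C9-C4 and N6-C2. C9-N3 drops to a single bond. C4-C2 is drawn triple on the left and double on the right. The saddle point is s-trans: the oxygen of the carbonyl group on C9 lies on the side of its bond to C9 away from the double bond C9-N3.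

The saddle point and the minima on both sides were optimised at B3LYP-D3(BJ)/def2-SVP, and every other level here is a single point on those geometries. So, for my later self, the open questions: how high is the barrier at the geometry's own level? What does each single point give? What happens to the reaction energy? How far does each barrier lie from the one at the geometry's own level?

The setting, unless another is named: electronic energy, B3LYP-D3(BJ)/def2-SVP, the gas phase, with a barrier measured from the complex of the two partners. The starting value is a barrier that comes to 20.7 kcal/mol above the complex of the two partners, in electronic energy at B3LYP-D3(BJ)/def2-SVP in the gas phase. The next single point brings a barrier that comes to 19.6 kcal/mol above the complex of the two partners, in electronic energy at B3LYP-D3(BJ)/6-31G(d)//B3LYP-D3(BJ)/def2-SVP in the gas phase. After that comes a barrier that comes to 22.1 kcal/mol above the complex of the two partners, in electronic energy at B3LYP-D3(BJ)/def2-TZVP//B3LYP-D3(BJ)/def2-SVP in the gas phase. Changing the name of the method, the calculation has a barrier that comes to 21.6 kcal/mol above the complex of the two partners, in electronic energy at M06-2X/6-31G(d)//B3LYP-D3(BJ)/def2-SVP in the gas phase. Its partner entry is a barrier that comes to 24.1 kcal/mol above the complex of the two partners, in electronic energy at M06-2X/def2-TZVP//B3LYP-D3(BJ)/def2-SVP in the gas phase. The last single point yields a barrier that comes to 23.7 kcal/mol above the complex of the two partners, in electronic energy at ωB97X-D/6-311+G(d,p)//B3LYP-D3(BJ)/def2-SVP in the gas phase.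

Now the two ends of the path, in the same order of levels. The starting value here is a reaction energy of -40.3 kcal/mol between the minima at the two ends of the path, in electronic energy at B3LYP-D3(BJ)/def2-SVP in the gas phase. Next stands a reaction energy of -42.4 kcal/mol between the minima at the two ends of the path, in electronic energy at B3LYP-D3(BJ)/6-31G(d)//B3LYP-D3(BJ)/def2-SVP in the gas phase. Then comes a reaction energy of -35.2 kcal/mol between the minima at the two ends of the path, in electronic energy at B3LYP-D3(BJ)/def2-TZVP//B3LYP-D3(BJ)/def2-SVP in the gas phase. The calculation continues with a reaction energy of -46.8 kcal/mol between the minima at the two ends of the path, in electronic energy at M06-2X/6-31G(d)//B3LYP-D3(BJ)/def2-SVP in the gas phase. After it stands a reaction energy of -40.0 kcal/mol between the minima at the two ends of the path, in electronic energy at M06-2X/def2-TZVP//B3LYP-D3(BJ)/def2-SVP in the gas phase. The series closes with a reaction energy of -44.8 kcal/mol between the minima at the two ends of the path, in electronic energy at ωB97X-D/6-311+G(d,p)//B3LYP-D3(BJ)/def2-SVP in the gas phase.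

Back to the barrier, each single point set against the geometry's own level, in that order again. To begin with, going from B3LYP-D3(BJ)/def2-SVP to B3LYP-D3(BJ)/6-31G(d)//B3LYP-D3(BJ)/def2-SVP, in electronic energy in the gas phase, lowers the barrier, counted from the complex of the two partners, by 1.1 kcal/mol. Next, going from B3LYP-D3(BJ)/def2-SVP to B3LYP-D3(BJ)/def2-TZVP//B3LYP-D3(BJ)/def2-SVP, in electronic energy in the gas phase, raises the barrier, counted from the complex of the two partners, by 1.4 kcal/mol. For the third single point, going from B3LYP-D3(BJ)/def2-SVP to M06-2X/6-31G(d)//B3LYP-D3(BJ)/def2-SVP, in electronic energy in the gas phase, moves the barrier, counted from the complex of the two partners, by 0.9 kcal/mol: the two values count as about the same. For the fourth, going from B3LYP-D3(BJ)/def2-SVP to M06-2X/def2-TZVP//B3LYP-D3(BJ)/def2-SVP, in electronic energy in the gas phase, raises the barrier, counted from the complex of the two partners, by 3.4 kcal/mol. And to finish, going from B3LYP-D3(BJ)/def2-SVP to ωB97X-D/6-311+G(d,p)//B3LYP-D3(BJ)/def2-SVP, in electronic energy in the gas phase, raises the barrier, counted from the complex of the two partners, by 3.0 kcal/mol.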